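Question: for `CC/[CH:5]=[N+:1](/C)[CH2-:4].C/[CH:9]=[CH:3]\C(F)(F)F>>CC[C@@H:5]1[N:1](C)[CH2:4][C@@H:3](C(F)(F)F)[C@H:9]1C`, in which partner A is `[CH2-:4]/[N+:1](C)=[CH:5]\CC`, which bears N1, C4 and C5, and partner B is `C/[CH:9]=[CH:3]\C(F)(F)F`, which bears C3 and C9, which bonds change and what does the transition state look like?

Answer. Start with the frontier orbitals of the two partners: the calculation places the HOMO of partner A at -4.1 eV at B3LYP-D3(BJ)/def2-SVP and the HOMO of partner B at -7.8 eV at B3LYP-D3(BJ)/def2-SVP. The empty counterparts are the LUMO of partner A at 0.0 eV at B3LYP-D3(BJ)/def2-SVP and the LUMO of partner B at -0.7 eV at B3LYP-D3(BJ)/def2-SVP. Which filled orbital lies closer to the empty orbital of the other partner? The gap from the HOMO of partner A to the LUMO of partner B at B3LYP-D3(BJ)/def2-SVP, 3.4 eV, is smaller than the gap from the HOMO of partner B to the LUMO of partner A at B3LYP-D3(BJ)/def2-SVP, 7.8 eV.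

As drawn, from left to right, this step is a 1,3-dipolar cycloaddition of an azomethine ylide to an alkene.

Now the structures. In partner A, N1 carries the formal positive charge and a methyl group, C4 is a methylene end with the formal negative charge, and C5 is double-bonded to N1 and bears an ethyl group. In partner B, C9 and C3 share the double bond; C9 bears a methyl group and C3 the trifluoromethyl group. C5-C9 and C4-C3 are the two new bonds, so a five-membered ring closes. C5-N1 drops to a single bond, and C9-C3 drops to a single bond. How long are the new bonds at the saddle point, and does one of them run ahead of the other?

The reacting atoms form a ring of five atoms there, in the endo arrangement with methyl as the reference group. The optimised structure has C5-C9 at 2.47 Å and C4-C3 at 2.61 Å at the transition state. In the product, the ring has C5-C9 measuring 1.56 Å at the product end of the path and C4-C3 measuring 1.56 Å.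

How far has each bond come? By bond order is meant the Wiberg bond order in the IAO basis, by charge the IAO charge, at B3LYP-D3(BJ)/def2-SVP. C5-C9 has made 19% of its change in bond order at the transition state, and C4-C3 has made 15% of its change in bond order. At the transition state, C5-C9 and C4-C3 are about equally far along. The bonds of the two partners stand at C5-N1 with a bond order of 1.32 at the transition state, C9-C3 with a bond order of 1.64 and C4-N1 with a bond order of 1.36. Where on the path does this point lie? On average the two forming bonds stand at 17% of their change in bond order, and the saddle point is early.

Which partner gives electrons? Partner A has given up 0.19 e of charge at the transition state, and partner B has taken up 0.19 e of charge at the transition state.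

For the energies, the level is ωB97M-V/def2-TZVP//B3LYP-D3(BJ)/def2-SVP in the gas phase, the energies are given in free energy (low modes after Grimme, 1 M) and a barrier is counted from the complex of the two partners, unless something else is named. What does it cost to bend each partner into shape? The electronic distortion energy of partner A at B3LYP-D3(BJ)/def2-SVP in the gas phase, 5.8 kcal/mol, and that of partner B, 4.9 kcal/mol, are about the same. The two distorted partners then meet with an electronic interaction energy of -18.3 kcal/mol between the two distorted partners at the transition state at B3LYP-D3(BJ)/def2-SVP in the gas phase.

How high is the step? The calculation gives a 4.1 kcal/mol barrier in free energy (low modes after Grimme, 1 M) above the complex of the two partners at ωB97M-V/def2-TZVP//B3LYP-D3(BJ)/def2-SVP in the gas phase. Where does it end? The step closes with a -57.6 kcal/mol reaction energy in free energy (low modes after Grimme, 1 M) between the minima at the two ends of the path at ωB97M-V/def2-TZVP//B3LYP-D3(BJ)/def2-SVP in the gas phase.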